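`O=[C:2]1[CH2:1][C@:4](c2ccco2)(C(F)(F)F)[O:8]1`

What becomes of the bonds C1-C2, C4-O8, C1-C4 and O8-C2 in the step `O=[C:2]1[CH2:1][C@:4](c2ccco2)(C(F)(F)F)[O:8]1>>O=[C:2]=[O:8].FC(F)(F)[C:4](c1ccco1)=[CH2:1]`, and what does each side of the arrow hold?

The step drawn here, read from left to right, is a loss of carbon dioxide from a beta-lactone ([2+2] cycloreversion to an alkene).

C1-C2 breaks and C4-O8 breaks. C1-C4 rises to a double bond and O8-C2 rises to a double bond: both stand as single bonds in the ring on the left, and the second bond in each of these two pairs is what is new on the right. The left side holds one molecule, the beta-lactone `O=[C:2]1[CH2:1][C@:4](c2ccco2)(C(F)(F)F)[O:8]1`, whose ring has four atoms, three of them carbon and one oxygen. In that lactone C2 is the carbonyl carbon, joined to C1 and O8, and O8 bridges C2 and C4. C1 is a methylene carbon with two hydrogens. C4 is the drawn stereocentre, and it bears a trifluoromethyl group and a furan ring bound through the carbon next to the furan oxygen. The right side holds two molecules. `O=[C:2]=[O:8]` is the carbon dioxide, with C2 as its central carbon and O8 as one of its two oxygens. The alkene `[CH2:1]=[C:4](c1ccco1)C(F)(F)F` has no stereocentre as drawn; C1 is its methylene end and C4 its inner carbon.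

Throughout this class one molecule becomes two; the level is B3LYP-D3(BJ)/def2-SVP in the gas phase, for geometries and harmonic frequencies too; each reaction energy is the difference between the separate, relaxed molecules of the two sides: what the product side has, less what the reactant side has; 298.15 K, every species an ideal gas at 1 atm. The correction of this step is -13.3 kcal/mol: its reaction energy is -14.6 kcal/mol in electronic energy and -27.9 kcal/mol in free energy. One molecule ends as two, so vibration has turned into free motion: the entropy term alone comes to -11.8 kcal/mol; the rest of the correction, -1.5 kcal/mol, is zero-point energy and thermal enthalpy. Class aside, over 8,144 computed steps in which one molecule becomes two, none larger than 24 non-hydrogen atoms, the correction has a median of -15.1 kcal/mol, and four in five lie between -17.1 kcal/mol and -13.3 kcal/mol; so a step of no known class is estimated by its electronic reaction energy less 15.1 kcal/mol, with 2.0 kcal/mol as the margin. The margin is too narrow for some kinds of splitting, though, which take off about 18 kcal/mol. Narrowed to this class (172 counted steps) the median correction is -13.4 kcal/mol and four in five fall between -14.3 kcal/mol and -13.1 kcal/mol; the step told here stands inside that range. The finer rule puts the reaction energy in free energy of a further step of the class at its electronic reaction energy less 13.4 kcal/mol, margin 0.9 kcal/mol, as far as that range reaches from the median; neither margin says how accurate a reaction energy is at this level: each measures the spread of the correction. For this step the count of molecules alone leads to -29.7 kcal/mol, the calculation to -27.9 kcal/mol: a gap of 1.8 kcal/mol, inside the count's margin of 2.0 kcal/mol. Worked with the class's median, -14.6 kcal/mol less 13.4 kcal/mol comes to -28.0 kcal/mol, 0.1 kcal/mol from the computed -27.9 kcal/mol, inside the class's margin of 0.9 kcal/mol; here the class's rule comes nearer.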